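Start with the alkyne, `[CH:6]#[C:4]Cc1ccc(C)cc1`. Its triple bond sits at the end of the chain: C6 carries a hydrogen, and C4 carries a methylene group that links it to a benzene ring with a methyl group at the opposite corner. The borane, `[BH:5]1OCCO1`, is a five-membered ring holding two oxygens and a two-carbon bridge. In it B5 sits between the two oxygens and carries H5, its one hydrogen. The reaction as drawn is `Cc1ccc(C[C:4]#[CH:6])cc1.C1CO[BH:5]O1>>Cc1ccc(C/[CH:4]=[CH:6]/[B:5]2OCCO2)cc1`. The step drawn here, read from left to right, is a hydroboration of an alkyne by a free monomeric borane, boron and hydrogen adding to one side over four centres. Reading across the arrow, C6-B5 is a new bond, C4-H5 is a new bond, and B5-H5 is lost, so two bonds form and one breaks. The triple bond of the alkyne comes out drawn as a double bond, with boron on the end carbon and hydrogen on the carbon next to the methylene.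

I want one number for this pass, yet the same saddle point can be quoted in several ways. How high is it? How far does the figure move as vibrations, heat and the standard state go in?

Here the level is ωB97M-V/def2-TZVP//B3LYP-D3(BJ)/def2-SVP in the gas phase, energies are told in electronic energy and a barrier is measured from the complex of the two partners, save where something else is named. The bare figure for the saddle point is a barrier of 38.6 kcal/mol in electronic energy above the complex of the two partners at ωB97M-V/def2-TZVP//B3LYP-D3(BJ)/def2-SVP in the gas phase. Zero-point energy comes next, and with it the calculation has a barrier of 37.7 kcal/mol in electronic energy with zero-point energy above the complex of the two partners at ωB97M-V/def2-TZVP//B3LYP-D3(BJ)/def2-SVP in the gas phase. Going from electronic energy to electronic energy with zero-point energy at B3LYP-D3(BJ)/def2-SVP in the gas phase moves the barrier, counted from the complex of the two partners, by 0.9 kcal/mol: the two values count as about the same. Enthalpy is the following stop, at a barrier of 36.7 kcal/mol in enthalpy above the complex of the two partners at ωB97M-V/def2-TZVP//B3LYP-D3(BJ)/def2-SVP in the gas phase. Going from electronic energy to enthalpy at B3LYP-D3(BJ)/def2-SVP in the gas phase lowers the barrier, counted from the complex of the two partners, by 1.9 kcal/mol. Free energy with plain harmonic vibrations comes to a barrier of 38.7 kcal/mol in free energy (harmonic, 1 atm) above the complex of the two partners at ωB97M-V/def2-TZVP//B3LYP-D3(BJ)/def2-SVP in the gas phase.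

The treatment of low modes after Grimme gives each vibration an entropy between that of a harmonic oscillator and that of a free rotor, closer to the rotor the softer the vibration, while zero-point energy and enthalpy stay harmonic. With that treatment the saddle point stands at a barrier of 38.6 kcal/mol in free energy (low modes after Grimme, 1 atm) above the complex of the two partners at ωB97M-V/def2-TZVP//B3LYP-D3(BJ)/def2-SVP in the gas phase. Going from electronic energy to free energy (low modes after Grimme, 1 atm) at B3LYP-D3(BJ)/def2-SVP in the gas phase moves the barrier, counted from the complex of the two partners, by 0.0 kcal/mol: the two values count as about the same.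

The standard state is the remaining switch. The harmonic treatment then comes to a barrier of 38.7 kcal/mol in free energy (harmonic, 1 M) above the complex of the two partners at ωB97M-V/def2-TZVP//B3LYP-D3(BJ)/def2-SVP in the gas phase. The treatment after Grimme comes to a barrier of 38.6 kcal/mol in free energy (low modes after Grimme, 1 M) above the complex of the two partners at ωB97M-V/def2-TZVP//B3LYP-D3(BJ)/def2-SVP in the gas phase.

That leaves the other end of the path, the product `Cc1ccc(C/C=C/B2OCCO2)cc1`. The step has a reaction energy that comes to -42.9 kcal/mol in electronic energy between the minima at the two ends of the path at ωB97M-V/def2-TZVP//B3LYP-D3(BJ)/def2-SVP in the gas phase. It also has a reaction energy that comes to -44.8 kcal/mol in electronic energy between the minima at the two ends of the path at B3LYP-D3(BJ)/def2-SVP in the gas phase.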